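`CC(=O)N[CH2:5][CH2:1][Se@@:8](C)=[O:7]>>CC(=O)N[CH:5]=[CH2:1].C[Se:8][OH:7]`

`COC(OC)[CH2:5][CH2:1][Se@:8](C)=[O:7]>>COC(OC)[CH:5]=[CH2:1].C[Se:8][OH:7]`

The pair shown is made of two reactions of a single class: each time, from left to right as drawn, a selenoxide syn elimination.

Both the acetamido member and the dimethoxymethyl member share one reacting core, and I'll write it out once. Left-hand side, one molecule, a selenoxide: C5 carries H5 and is joined to C1, and C1 is joined to Se8, which carries a methyl group and O7. Right-hand side, two molecules: an alkene built on C5 and C1, and a small selenium compound in which Se8 still has its methyl group and O7 now carries the former H5. New on the right: H5-O7 forms. Gone from the left: H5-C5 breaks and C1-Se8 breaks. C5-C1 rises to a double bond. The selenium-oxygen bond is drawn double on the left-hand side and single on the right-hand side.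

One group changes between the members, the one on C5. In the acetamido member it is attached through its nitrogen; in the dimethoxymethyl member, through the carbon bearing the two methoxy groups. On the left-hand side it sits directly on C5, an atom whose bonds change, and next to C1. On the right-hand side it sits on C5 of the alkene, and the selenium compound is the same molecule for both members.

A difference of 1.0 kcal/mol or less is too close to call; above that, the lower reaction energy is the more negative or less positive one; the four reaction energies are electronic energies, computed for the gas phase; the same structures, those optimised at B3LYP-D3(BJ)/def2-SVP, are used at both levels; right-hand side less left-hand side, taken between the separate, relaxed molecules of the two sides: that is either member's reaction energy.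

At B3LYP-D3(BJ)/def2-SVP the acetamido member shows a reaction energy of 0.1 kcal/mol, the dimethoxymethyl member one of 5.7 kcal/mol: the acetamido member is lower in reaction energy by 5.6 kcal/mol.

Taken at ωB97M-V/def2-TZVP, the reaction energy is 0.6 kcal/mol in the acetamido member's case and 3.9 kcal/mol in the dimethoxymethyl member's: a difference of 3.3 kcal/mol, and the acetamido member lies lower.

Run the dimethoxymethyl member's reaction forwards and the acetamido member's backwards, on paper: the energy of that exchange is the dimethoxymethyl member's reaction energy less the acetamido member's.

From B3LYP-D3(BJ)/def2-SVP to ωB97M-V/def2-TZVP, +0.5 kcal/mol is the shift of the acetamido member's reaction energy and -1.8 kcal/mol that of the dimethoxymethyl member's: the difference goes from +5.6 kcal/mol to +3.3 kcal/mol, a change of 2.3 kcal/mol.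

From 78 reactions of this class 75 pairs were formed and counted: 0.7 kcal/mol is the median size of a difference's change, 0.6 kcal/mol that of a reaction energy's shift; in eight pairs out of ten the change is 1.4 kcal/mol or less; 54 pairs can be ranked at B3LYP-D3(BJ)/def2-SVP, and at ωB97M-V/def2-TZVP the ranking is unchanged in 41, reversed in none and lost, as too close, in 13; this pair is one of the pairs counted for the class.

For a pair of the class that was not counted, the difference at ωB97M-V/def2-TZVP can be put equal to the one at B3LYP-D3(BJ)/def2-SVP, a rule that is off by 1.4 kcal/mol or less eight times out of ten; in 41 of the 54 ranked pairs the lower member stays the same; here the difference is no steadier than a single reaction energy, whose median shift is 0.6 kcal/mol against 0.7 kcal/mol; the accuracy of either level is not what these counts test.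

This pair's own difference changes by 2.3 kcal/mol between the two settings, outside the rule's 1.4 kcal/mol; and the acetamido member keeps the lower reaction energy from B3LYP-D3(BJ)/def2-SVP to ωB97M-V/def2-TZVP.

How often such an estimate holds was counted on some computed cases of the class; for further cases it may hold less often.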